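`Cl[B:2](Cl)[CH2:8]/[CH:3]=[CH:6]/c1ccoc1`

Start with what the drawing gives. In the reactant, the boron atom B2 carries two chlorine atoms and is bonded to C8, a methylene end. Next to C8 stands C3, and C3 is doubly bonded to C6, which bears a furan ring and a hydrogen. The step as drawn is `Cl[B:2](Cl)[CH2:8]/[CH:3]=[CH:6]/c1ccoc1>>Cl[B:2](Cl)[C@H:6](c1ccoc1)[CH:3]=[CH2:8]`.

As drawn, from left to right, this step is a 1,3-borotropic shift of an allylboron compound.

Reading across the arrow, B2-C6 forms and B2-C8 breaks, while C8-C3 rises to a double bond and C3-C6 drops to a single bond. In the product, B2 with its two chlorine atoms sits on C6, which is now a stereocentre bearing the furan ring, and C3 is doubly bonded to the methylene end C8. The furan ring and the two bonds from boron to chlorine are drawn alike on both sides.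

The saddle point of this shift and the minima on both sides were optimised at B3LYP-D3(BJ)/def2-SVP. Three other levels enter as single points on those same structures. What does going to each of them do to the barrier? How high does the barrier then stand at each? And what becomes of the reaction energy?

Unless something else is named, barriers are counted from the reactant at its lowest located minimum and given in electronic energy, in the gas phase, at B3LYP-D3(BJ)/def2-SVP.

The shifts come before the barriers. For the first of the three levels, in electronic energy in the gas phase, the change from B3LYP-D3(BJ)/def2-SVP to M06-2X/def2-TZVP//B3LYP-D3(BJ)/def2-SVP lowers the barrier, counted from the reactant at its lowest located minimum, by 4.8 kcal/mol. For the second, in electronic energy in the gas phase, the change from B3LYP-D3(BJ)/def2-SVP to ωB97M-V/def2-TZVP//B3LYP-D3(BJ)/def2-SVP lowers the barrier, counted from the reactant at its lowest located minimum, by 3.7 kcal/mol. For the third, in electronic energy in the gas phase, the change from B3LYP-D3(BJ)/def2-SVP to ωB97X-D/def2-TZVP//B3LYP-D3(BJ)/def2-SVP lowers the barrier, counted from the reactant at its lowest located minimum, by 1.7 kcal/mol.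

Now the barriers themselves, in the same sequence: keeping the structures of the saddle point and of the minima on both sides as B3LYP-D3(BJ)/def2-SVP gave them, the barrier in electronic energy above the reactant at its lowest located minimum in the gas phase is 26.7 kcal/mol at B3LYP-D3(BJ)/def2-SVP, 21.9 kcal/mol at M06-2X/def2-TZVP, 23.0 kcal/mol at ωB97M-V/def2-TZVP and 25.0 kcal/mol at ωB97X-D/def2-TZVP.

The two ends of the step remain, the reactant on one side and the product with boron on C6 on the other. The calculation starts from a reaction energy of 6.9 kcal/mol at B3LYP-D3(BJ)/def2-SVP in the gas phase, in electronic energy, between the reactant and the product, each at its lowest located minimum. The first single point gives a reaction energy of 6.2 kcal/mol at M06-2X/def2-TZVP//B3LYP-D3(BJ)/def2-SVP in the gas phase, in electronic energy, between the reactant and the product, each at its lowest located minimum. The second brings a reaction energy of 5.2 kcal/mol at ωB97M-V/def2-TZVP//B3LYP-D3(BJ)/def2-SVP in the gas phase, in electronic energy, between the reactant and the product, each at its lowest located minimum. The third gives a reaction energy of 6.3 kcal/mol at ωB97X-D/def2-TZVP//B3LYP-D3(BJ)/def2-SVP in the gas phase, in electronic energy, between the reactant and the product, each at its lowest located minimum.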